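What has to be known first is what sits on the reacting atoms. The reaction as drawn is `N#CC[N:5]=[N+:4]=[N-:9].CCC[C:2]#[C:6]C>>CCC[c:2]1[n:5](CC#N)[n:4][n:9][c:6]1C`. The azide `N#CC[N:5]=[N+:4]=[N-:9]` carries a cyanomethyl group on N5, and its nitrogen chain runs N5, N4, N9. The alkyne `C[C:6]#[C:2]CCC` has a propyl group on C2 and a methyl group on C6. The step drawn here, read from left to right, is a 1,3-dipolar cycloaddition of an azide to an alkyne. The bonds N5-C2 and N9-C6 form. The product `CCCc1c(C)nnn1CC#N` holds a five-membered ring with three nitrogens in a row.

What could be said before any calculation? From these structures one would expect the barrier of an unactivated alkyne, with the propyl and methyl groups neither helping nor obstructing the approach. The forecaster reasoned that the cyano group would trim the barrier slightly by pulling electron density through the methylene. The forecaster reasoned that two pi bonds would become two sigma bonds. It expected the step to run downhill on that account, tempered slightly by conjugation that it mistakenly took to be lost from the alkyne's substituents, which are saturated alkyl groups with no pi conjugation to lose.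

How high is the barrier, and counted from what? Any height needs a stated zero. Unless the sentence names something else, read every energy as electronic energy at ωB97M-V/def2-TZVP on geometries from B3LYP-D3(BJ)/def2-SVP in the gas phase and every barrier as measured from the separated molecules. The calculation gives a barrier of 19.6 kcal/mol above the separated molecules, in electronic energy at ωB97M-V/def2-TZVP//B3LYP-D3(BJ)/def2-SVP in the gas phase. The blind forecast of 26.0 kcal/mol for the barrier in electronic energy above the separated molecules at ωB97M-V/def2-TZVP//B3LYP-D3(BJ)/def2-SVP in the gas phase turned out 6.4 kcal/mol too high.

Is the bare electronic figure the one to quote? Beside it stands a barrier of 20.3 kcal/mol above the separated molecules, in electronic energy with zero-point energy at ωB97M-V/def2-TZVP//B3LYP-D3(BJ)/def2-SVP in the gas phase. Then comes a barrier of 20.0 kcal/mol above the separated molecules, in enthalpy at ωB97M-V/def2-TZVP//B3LYP-D3(BJ)/def2-SVP in the gas phase. Free energy brings a barrier of 33.1 kcal/mol above the separated molecules, in free energy (harmonic, 1 atm) at ωB97M-V/def2-TZVP//B3LYP-D3(BJ)/def2-SVP in the gas phase. The treatment of low modes brings a barrier of 33.7 kcal/mol above the separated molecules, in free energy (low modes after Grimme, 1 atm) at ωB97M-V/def2-TZVP//B3LYP-D3(BJ)/def2-SVP in the gas phase. The standard state of a free energy for dissolved molecules is a fixed concentration of each species, in place of a fixed gas pressure. On that footing the calculation arrives at a barrier of 31.2 kcal/mol above the separated molecules, in free energy (harmonic, 1 M) at ωB97M-V/def2-TZVP//B3LYP-D3(BJ)/def2-SVP in the gas phase. With the low modes treated as before, the figure is a barrier of 31.8 kcal/mol above the separated molecules, in free energy (low modes after Grimme, 1 M) at ωB97M-V/def2-TZVP//B3LYP-D3(BJ)/def2-SVP in the gas phase.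

What happens if the method changes and the structures stay put? On the geometries optimised at B3LYP-D3(BJ)/def2-SVP, the saddle point's and those of the minima on both sides, the barrier in electronic energy above the separated molecules in the gas phase comes to 14.0 kcal/mol at B3LYP-D3(BJ)/def2-SVP, 18.9 kcal/mol at B3LYP/6-31G(d), 12.6 kcal/mol at B3LYP-D3(BJ)/6-31G(d), 14.3 kcal/mol at PBE0-D3(BJ)/def2-SVP and 19.6 kcal/mol at ωB97M-V/def2-TZVP. What does dropping the dispersion term and changing the basis set do? With B3LYP-D3(BJ)/def2-SVP as the reference, B3LYP/6-31G(d)//B3LYP-D3(BJ)/def2-SVP gives a barrier, counted from the separated molecules, that is 4.9 kcal/mol higher, in electronic energy in the gas phase. And with the dispersion term restored on that basis set? With B3LYP-D3(BJ)/def2-SVP as the reference, B3LYP-D3(BJ)/6-31G(d)//B3LYP-D3(BJ)/def2-SVP gives a barrier, counted from the separated molecules, that is 1.4 kcal/mol lower, in electronic energy in the gas phase. And a different functional on the reference basis set? With B3LYP-D3(BJ)/def2-SVP as the reference, PBE0-D3(BJ)/def2-SVP//B3LYP-D3(BJ)/def2-SVP moves the barrier, counted from the separated molecules, by no more than 0.3 kcal/mol, in electronic energy in the gas phase: the two values count as about the same.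

Does a surrounding continuum move the barrier? At B3LYP-D3(BJ)/def2-SVP, in electronic energy, a conductor-like polarizable continuum model of acetonitrile in place of the gas phase raises the barrier, counted from the separated molecules, by 2.0 kcal/mol, and at B3LYP-D3(BJ)/def2-SVP, in electronic energy, the SMD (solvation model based on density) continuum model of acetonitrile in place of the gas phase raises the barrier, counted from the separated molecules, by 1.4 kcal/mol. The second solvent comes next. At B3LYP-D3(BJ)/def2-SVP, in electronic energy, a conductor-like polarizable continuum model of toluene in place of the gas phase raises the barrier, counted from the separated molecules, by 1.2 kcal/mol, and at B3LYP-D3(BJ)/def2-SVP, in electronic energy, the SMD (solvation model based on density) continuum model of toluene in place of the gas phase moves the barrier, counted from the separated molecules, by 0.4 kcal/mol: the two values count as about the same.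

Where does the step lead? The calculation reaches a reaction energy that comes to -68.5 kcal/mol between the minima at the two ends of the path, in electronic energy at ωB97M-V/def2-TZVP//B3LYP-D3(BJ)/def2-SVP in the gas phase. The optimisation method has a reaction energy that comes to -66.6 kcal/mol between the minima at the two ends of the path, in electronic energy at B3LYP-D3(BJ)/def2-SVP in the gas phase. The separate molecules show a reaction energy that comes to -73.6 kcal/mol between the separate, relaxed molecules of the two sides, in electronic energy at ωB97M-V/def2-TZVP//B3LYP-D3(BJ)/def2-SVP in the gas phase. The blind forecast of -54.0 kcal/mol for the reaction energy in electronic energy between the separate, relaxed molecules of the two sides at ωB97M-V/def2-TZVP//B3LYP-D3(BJ)/def2-SVP in the gas phase turned out 19.6 kcal/mol too high.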